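`Clc1ccc([C:7]#[N+:3][S-:2])cc1.COC[C:5]#[CH:8]>>COC[c:5]1[c:7](-c2ccc(Cl)cc2)[n:3][s:2][cH:8]1`

`Clc1ccc([C:7]#[N+:3][S-:2])cc1.C[C:5]#[CH:8]>>C[c:5]1[c:7](-c2ccc(Cl)cc2)[n:3][s:2][cH:8]1`

Each of the two reactions drawn here, read from left to right, is a 1,3-dipolar cycloaddition of a nitrile sulfide to an alkyne.

The single change between the two structures is the group on C5: the methoxymethyl member carries a methoxymethyl group there, a methylene carbon joined to an ether oxygen that bears a methyl group, and the methyl member carries a plain methyl group. C5 is itself an atom that gains a bond, so the varied group stands directly on a reacting atom. All the other atoms of the drawings are shared by the two members.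

The first partner is the same molecule in both: a nitrile sulfide whose carbon, C7, bears a para-chlorophenyl ring. C7 is triply bonded to N3, which carries the formal positive charge, and N3 is bonded to S2, which carries the formal negative charge. The second partner is a terminal alkyne, with C5 triply bonded to C8 and one hydrogen on C8.

Two bonds form in each reaction: C7-C5 joins the nitrile carbon to the substituted alkyne carbon, and S2-C8 joins sulfur to the terminal alkyne carbon. No bond is drawn as breaking; C7-N3 and C5-C8, triple in the reactants, stand as ring bonds in the products.

The products are isothiazoles, five-membered rings of S2, N3, C7, C5 and C8. In each, C7 bears the para-chlorophenyl ring, the neighbouring C5 bears the varied group, and C8 keeps its hydrogen.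

A gap is called only where it is larger than 1.0 kcal/mol; the two barriers have the same kind of zero: the separated molecules; every barrier below is computed at B3LYP-D3(BJ)/def2-SVP in the gas phase; each structure is optimised at B3LYP-D3(BJ)/def2-SVP, and the harmonic frequencies are computed on it at the same level; 298.15 K and 1 atm, ideal gas, are the conditions of the free energies; from two separated molecules a barrier in free energy also counts the free motion that is lost when the two move as one at the saddle point, which the electronic energy leaves out.

In electronic energy the barrier is 6.5 kcal/mol for the methoxymethyl member and 9.9 kcal/mol for the methyl member; the methoxymethyl member's is the lower by 3.4 kcal/mol.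

The methoxymethyl member's barrier stands at 18.6 kcal/mol and the methyl member's at 21.2 kcal/mol in free energy, a gap of 2.6 kcal/mol with the methoxymethyl member as the lower.

The change from electronic energy to free energy moves the methoxymethyl member's barrier by +12.1 kcal/mol and the methyl member's by +11.3 kcal/mol; the gap between the two, counted as the methyl member's barrier less the methoxymethyl member's, changes from +3.4 kcal/mol to +2.6 kcal/mol, by 0.8 kcal/mol.

Across 343 counted pairs of 273 reactions in this class, 11.8 kcal/mol is the median size of a barrier's move and 0.4 kcal/mol that of a gap's; eight of ten gaps move by 1.0 kcal/mol or less; 116 of the pairs have a gap that is called in electronic energy: in free energy the order is kept in 84 of these, turned round in none and too close to call in 32; the count takes in this pair too.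

As for a further pair of this class, the gap in free energy is estimated as the gap in electronic energy, plus or minus 1.0 kcal/mol in eight cases of ten; a barrier by itself moves by 11.8 kcal/mol in the median, at least twice as far as a gap (0.4 kcal/mol); these numbers leave aside how near the harmonic treatment comes to the truth.

This pair's gap moves by 0.8 kcal/mol, within the allowance of 1.0 kcal/mol; and the order stands: the lower barrier is the methoxymethyl member's in electronic energy and in free energy.

How often such an estimate holds was counted on some computed cases of the class; for further cases it may hold less often.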